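How far does the barrier of this step depend on the calculation behind it, and what do I allow for on a next step of the same class?

Let us read the drawing before anything else: `COC(=O)[C:9]1=[CH:8]C[CH:4]=[CH:7]1.C[N:1]=[O:5]>>COC(=O)[C:9]1=[CH:7][C@H:4]2C[C@@H:8]1[O:5][N:1]2C`. As drawn, from left to right, this step is a hetero-Diels-Alder reaction of a diene with a heterodienophile.

The diene is `COC(=O)[C:9]1=[CH:8]C[CH:4]=[CH:7]1`, a five-membered carbon ring. Going round the ring one meets C9, C8, a methylene carbon, C4 and C7, and C7 joins back to C9. The double bonds are C9-C8 and C4-C7, and the single bond C7-C9 links them. C9 carries the ester group, a methyl ester attached through its carbonyl carbon, and it is the one ring carbon without a hydrogen. The two ends of the diene are C8 and C4: each bears one hydrogen, and each is bonded to the methylene carbon. The ester-bearing C9 stands right next to C8, and C7, which bears one hydrogen, stands next to C4. The heterodienophile is `C[N:1]=[O:5]`: a methyl group sits on N1, and N1 is doubly bonded to O5, which bears nothing else.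

Two bonds form. C4-N1 is the new bond at the diene end beside C7, and C8-O5 is the new bond at the end beside C9. Within the diene, C9-C8 drops to a single bond, C4-C7 drops to a single bond, and C7-C9 rises to a double bond. In the heterodienophile, N1-O5 drops to a single bond.

The product is `COC(=O)[C:9]1=[CH:7][C@H:4]2C[C@@H:8]1[O:5][N:1]2C`, a bridged bicycle: the methylene carbon spans C4 and C8, and N1 and O5 form a new bridge between those same two carbons. C4 now bears nitrogen and C8 bears oxygen, and the ester group stands on the double bond C7-C9.

The geometries come from B3LYP-D3(BJ)/def2-SVP; the barriers, electronic energies in the gas phase, count from the separated molecules. Between B3LYP/def2-SVP and B3LYP-D3(BJ)/def2-SVP this step's barrier moves by -6.5 kcal/mol: from 10.6 kcal/mol to 4.1 kcal/mol. That move has a median of -7.2 kcal/mol in its class (638 steps computed alike) and runs from -8.9 kcal/mol to -6.0 kcal/mol in eight of ten: this step lies inside that span. A next step of this class computed alike: its barrier at B3LYP/def2-SVP plus the class's median, give or take 1.7 kcal/mol, is what to expect at B3LYP-D3(BJ)/def2-SVP: it held in eight of ten or more of these steps. For this step the sum is 3.4 kcal/mol and the barrier at B3LYP-D3(BJ)/def2-SVP 4.1 kcal/mol: 0.7 kcal/mol apart, within the allowance. With the geometries unchanged, a better level, ωB97M-V/def2-TZVP, gives this step a barrier of 13.1 kcal/mol.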